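Bonds to make and break in `CO[C:7](C(=[OH+])[C:2](OC)=[CH2:6])=[CH2:3]>>CO[C+:7]1C(O)=[C:2](OC)[CH2:6][CH2:3]1`, by label: C3-C6 is the new bond, C3-C7 drops to a single bond, C2-C6 drops to a single bond, and nothing breaks outright as drawn. As drawn, from left to right, this step is a Nazarov cyclisation.

Note to self on the reactant, `[CH2:3]=[C:7](OC)C(=[OH+])[C:2](=[CH2:6])OC`: it is a cation, and the whole thing is a chain of five carbons with no ring anywhere. The middle carbon of that chain has no label; it carries the protonated carbonyl oxygen, and the formal positive charge is drawn on that oxygen. On each side of the middle carbon sits a vinyl arm. One arm is C7, double-bonded to its methylene end C3. The other is C2, double-bonded to its methylene end C6. C7 and C2 each bear a methoxy group, which makes the two arms identical as drawn. C3 and C6 are the bare termini, with two hydrogens each and no substituent. These two ends are the atoms that have to meet.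

The step takes one molecule to one molecule, with no atom gained or lost and one positive charge on each side. The hydrogen on the oxygen stays put, and no proton changes place. What is new in `CO[C:2]1=C(O)[C+:7](OC)[CH2:3][CH2:6]1` is a five-membered ring, closed by C3-C6, with two adjacent methylene carbons in it. The formal positive charge now stands on C7, which still bears its methoxy group. The formerly carbonyl carbon now bears a hydroxyl group and a double bond to C2, whose methoxy group remains.

Both barriers are electronic energies in the gas phase, counted from the reactant at its lowest located minimum, on geometries from B3LYP-D3(BJ)/def2-SVP. From B3LYP-D3(BJ)/def2-SVP to ωB97M-V/def2-TZVP this step's barrier goes from 17.2 kcal/mol to 16.5 kcal/mol: by -0.7 kcal/mol. Of its class 130 steps are computed alike: for them that move has a median of -1.2 kcal/mol, and eight of ten lie between -3.5 kcal/mol and +0.6 kcal/mol: this step lies inside that span. For a next step of this class computed alike: add the class's median to the barrier at B3LYP-D3(BJ)/def2-SVP and allow for 2.3 kcal/mol: in eight of ten or more of these steps the sum lay that near the barrier at ωB97M-V/def2-TZVP. This step's own sum, 16.0 kcal/mol, misses its barrier at ωB97M-V/def2-TZVP by 0.5 kcal/mol: within the allowance; without the median added the miss is 0.7 kcal/mol; this step is one of the 130 steps counted.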